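Student: How high is the barrier for this bridged ring to lose dinitrogen, and what does "the barrier" refer to when several numbers can be quoted?

Tutor: Start with the drawing, `CC(C)C(=O)[C@H]1C[C@H:2]2[CH:4]=[N:6][C@@H:9]1[N:8]=[N:5]2`. The azo unit, N5 and N8 joined by a double bond, bridges C2 and C9. C2 also carries C4 and the ring methylene. C9 also carries N6 and the ring carbon that bears the isopropyl ketone group. C4 and N6 share the carbon-nitrogen double bond of the ring. The two bonds that must break are C2-N5 and N8-C9. N5-N8 rises to a triple bond. C2-C4 rises to a double bond, C9-N6 rises to a double bond, and C4-N6 drops to a single bond. The result is `CC(C)C(=O)[C@@H]1C=NC=CC1` plus `N#N`.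

Now for the energy, judged from the structures alone. The forecaster reasoned that stretching both carbon-nitrogen single bonds should cost energy. It reasoned that the growing nitrogen triple bond and the diene conjugation should partly repay that cost. The forecaster expected the triple bond to be a thermodynamic sink, and it thought the conjugated product ring would add stabilization.

One convention first: what follows is electronic energy at ωB97M-V/def2-TZVP on geometries from B3LYP-D3(BJ)/def2-SVP in the gas phase wherever nothing else is named, with each barrier counted from the reactant at its lowest located minimum. For the saddle point of this step, the calculation arrives at a barrier in electronic energy above the reactant at its lowest located minimum at ωB97M-V/def2-TZVP//B3LYP-D3(BJ)/def2-SVP in the gas phase that comes to 11.6 kcal/mol. The blind forecast of 27.0 kcal/mol for the barrier in electronic energy above the reactant at its lowest located minimum at ωB97M-V/def2-TZVP//B3LYP-D3(BJ)/def2-SVP in the gas phase lies 15.4 kcal/mol over the calculated value. Across the whole step, the computed result is a reaction energy of -31.8 kcal/mol in electronic energy between the separate, relaxed molecules of the two sides at ωB97M-V/def2-TZVP//B3LYP-D3(BJ)/def2-SVP in the gas phase. The blind forecast of -45.0 kcal/mol for the reaction energy in electronic energy between the separate, relaxed molecules of the two sides at ωB97M-V/def2-TZVP//B3LYP-D3(BJ)/def2-SVP in the gas phase lies 13.2 kcal/mol under the calculated value.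

That settles your first question. For your second, keep the structures fixed and change only the method: on the geometries optimised at B3LYP-D3(BJ)/def2-SVP, the saddle point's and those of the minima on both sides, the barrier in electronic energy above the reactant at its lowest located minimum in the gas phase comes to 8.0 kcal/mol at B3LYP-D3(BJ)/def2-SVP, 7.8 kcal/mol at B3LYP-D3(BJ)/6-31G(d), 11.0 kcal/mol at M06-2X/6-31G(d), 11.7 kcal/mol at ωB97X-D/def2-TZVP and 11.6 kcal/mol at ωB97M-V/def2-TZVP. All of these numbers belong to one and the same saddle point. Each comparison now starts from the method that supplied the geometries. Take the first one: in electronic energy in the gas phase, the change from B3LYP-D3(BJ)/def2-SVP to B3LYP-D3(BJ)/6-31G(d)//B3LYP-D3(BJ)/def2-SVP moves the barrier, counted from the reactant at its lowest located minimum, by 0.2 kcal/mol, which counts as about the same. The second comparison runs like this: in electronic energy in the gas phase, the change from B3LYP-D3(BJ)/def2-SVP to M06-2X/6-31G(d)//B3LYP-D3(BJ)/def2-SVP raises the barrier, counted from the reactant at its lowest located minimum, by 3.0 kcal/mol. And for the third, in electronic energy in the gas phase, the change from B3LYP-D3(BJ)/def2-SVP to ωB97X-D/def2-TZVP//B3LYP-D3(BJ)/def2-SVP raises the barrier, counted from the reactant at its lowest located minimum, by 3.8 kcal/mol.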